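At the reactant end of the path stands a bridged bicyclic ketone with all of its bonds in place, and the step as drawn is `FC(F)(F)[C:9]1=[C:1](c2ccc(Cl)cc2)[C@H:6]2CC[C@@H:5]1[C:3]2=[O:4]>>[O+:4]#[C-:3].FC(F)(F)[C:9]1=[CH:5]CC[CH:6]=[C:1]1c1ccc(Cl)cc1`. The step drawn here, read from left to right, is a cheletropic loss of carbon monoxide from a cyclic ketone to a diene.

On the left, C3 carries O4 and is bonded to both bridgeheads, C5 and C6. Three links join these bridgeheads: C3 alone, a chain of two methylene groups, and the pair C9 and C1, which share a double bond. C9 is attached to C5 and bears the trifluoromethyl group. C1 is attached to C6 and bears a phenyl ring with chlorine in the para position. Leaving C3 out of the count, the atoms C1, C9, C5, the two methylene carbons and C6 form a six-membered ring, and C3 spans this ring from C5 to C6. On the right, the six-membered ring stands alone, and C3 has left with O4 as carbon monoxide.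

Reading the two sides against each other gives the list of changes. Two bonds break, C6-C3 and C5-C3. C6-C1 rises to a double bond, and so does C9-C5. C1-C9 drops to a single bond. C3-O4 goes from a double bond to a triple bond as drawn. The phenyl ring and the trifluoromethyl group keep all their bonds, so every change lies in the bicyclic core. The two breaking bonds are distinct: C5 neighbours C9, with the trifluoromethyl group, and C6 neighbours C1, with the aryl ring.

The drawn structures leave several matters open. Where on the path does the transition state lie? Do C6-C3 and C5-C3 change together or one after the other? How high is the barrier between the bridged ketone and the separated diene and carbon monoxide? And where does the product end stand relative to the reactant end?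

Energies are given in electronic energy at B3LYP-D3(BJ)/def2-SVP in the gas phase, unless something else is named, and a barrier is counted from the minimum at the reactant end of the path. Charges are IAO charges and bond orders are Wiberg bond orders in the IAO basis.

The bonds to watch along the path are the two that tie C3 to the bridgeheads. 1% into the stretch of the path in which the bonds change, the electronic energy at B3LYP-D3(BJ)/def2-SVP in the gas phase stands at 9.5 kcal/mol above the minimum at the reactant end of the path; C6-C3 is 1.63 Å long (bond order 0.85), C5-C3 is 1.60 Å long (0.87).

The next place to look is the crest of the energy profile. The transition state lies at 50% of the stretch of the path in which the bonds change, and judged by how far the bond changes have come, the transition state is central. 50% into the stretch of the path in which the bonds change, the electronic energy at B3LYP-D3(BJ)/def2-SVP in the gas phase stands at 36.2 kcal/mol above the minimum at the reactant end of the path; C6-C3 is 2.13 Å long (bond order 0.37), C5-C3 is 2.09 Å long (0.40). The climb to this saddle comes out as a 36.2 kcal/mol barrier in electronic energy above the minimum at the reactant end of the path at B3LYP-D3(BJ)/def2-SVP in the gas phase. A second evaluation of the same climb gives a 38.9 kcal/mol barrier in electronic energy above the minimum at the reactant end of the path at ωB97M-V/def2-TZVP//B3LYP-D3(BJ)/def2-SVP in the gas phase.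

The timing of the two breaking bonds comes next. Along the path C6-C3 and C5-C3 change together, and at the transition state, C6-C3 and C5-C3 are about equally far along. C6-C3 is half changed at 44% of the stretch of the path in which the bonds change, and C5-C3 is half changed at 46% of that stretch. Along the path the bonds change in one stage.

The remaining look goes to the product side of the saddle, at the same two bonds. 73% into the stretch of the path in which the bonds change, the electronic energy at B3LYP-D3(BJ)/def2-SVP in the gas phase stands at 31.0 kcal/mol above the minimum at the reactant end of the path; C6-C3 is 2.37 Å long (bond order 0.16), C5-C3 is 2.34 Å long (0.16). The point at 73% of that stretch is not the path's end: its energy stands 22.0 kcal/mol above the minimum at the product end of the path. The step has a reaction energy of 9.0 kcal/mol in electronic energy between the minima at the two ends of the path at B3LYP-D3(BJ)/def2-SVP in the gas phase.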